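Start with me at the reactant end of the path, where every bond stands as drawn on the left. You have two molecules in front of you, `Clc1cccc(C[C:4]#[CH:7])c1` and `C[S:9][OH:8]`. In the first, a benzene ring carries a chlorine atom and a methylene group, and that methylene group carries the triple bond between C4 and C7. C7 is the end carbon and bears a hydrogen of its own. In the second, S9 carries a methyl group and O8, and O8 carries H8. Here is the whole step as drawn: `Clc1cccc(C[C:4]#[CH:7])c1.C[S:9][OH:8]>>C[S@:9]([C:4](Cc1cccc(Cl)c1)=[CH2:7])=[O:8]`. As drawn, from left to right, this step is a syn addition of a sulfenic acid to an alkyne over five centres, giving the vinyl sulfoxide.

Now read the drawing with me. The bond changes involve five atoms: C4, C7, H8, O8 and S9. Two bonds form, C7-H8 and C4-S9, and one breaks, O8-H8. On the right, the end carbon C7 carries the former H8 beside its own hydrogen, the inner carbon C4 carries S9, and S9 keeps its methyl group and O8. The ring and its chlorine stand outside the list of bonds that form or break.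

You need two conventions for what comes next. Unless something else is named, an energy here is an electronic energy at B3LYP-D3(BJ)/def2-SVP in the gas phase and a barrier is counted from the complex of the two partners. Bond orders are Wiberg bond orders in the IAO basis.

Now put your eye on H8 with C7 and O8, and on the pair C4 and S9. In the calculation, once 26% of the stretch of the path in which the bonds change lies behind, the electronic energy at B3LYP-D3(BJ)/def2-SVP in the gas phase has come to 10.5 kcal/mol above the complex of the two partners; C7-H8 measures 1.75 Å (bond order 0.13), C4-S9 measures 2.58 Å (0.16), O8-H8 measures 1.01 Å (0.74).

Where does the transition state lie? 51% of the stretch of the path in which the bonds change lies before the transition state. How high is that saddle point? The calculation gives a 15.2 kcal/mol barrier above the complex of the two partners, in electronic energy at B3LYP-D3(BJ)/def2-SVP in the gas phase. Right beside that figure comes an 18.7 kcal/mol barrier above the complex of the two partners, in electronic energy at ωB97M-V/def2-TZVP//B3LYP-D3(BJ)/def2-SVP in the gas phase. How far have the bond changes come at that point? Judged by how far the bond changes have come at the transition state, 41% on average (under 40% early, over 60% late), the transition state is central; the per cent of the stretch says where it lies on the way, which is another measure.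

Do O8-H8 and C7-H8 change together, or one after the other? Along the path O8-H8 and C7-H8 change together. And where does each of the three bonds reach the middle of its change? C7-H8 reaches half of its change at 54% of the stretch of the path in which the bonds change, C4-S9 reaches half of its change at 53% of that stretch, and O8-H8 reaches half of its change at 54% of that stretch.

Past the transition state, look again at H8 with C7 and O8, and at the pair C4 and S9. On this side of the saddle point, once 99% of the stretch of the path in which the bonds change lies behind, the electronic energy at B3LYP-D3(BJ)/def2-SVP in the gas phase has come to 11.0 kcal/mol below the complex of the two partners; C7-H8 measures 1.10 Å (bond order 0.89), C4-S9 measures 2.00 Å (0.76), O8-H8 measures 1.97 Å (0.05). At 99% of that stretch the path is not yet at its end: the energy there lies 5.7 kcal/mol above the minimum at the product end of the path. For the step as drawn, the calculation finds a -16.7 kcal/mol reaction energy between the minima at the two ends of the path, in electronic energy at B3LYP-D3(BJ)/def2-SVP in the gas phase.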